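`O=c1o[cH:3][c:1](-c2ccccc2)[cH:4][cH:9]1.[CH:6]#[CH:8]>>O=C1O[C@H:3]2[C:1](c3ccccc3)=[CH:4][C@@H:9]1[CH:6]=[CH:8]2`

`O=c1o[cH:3][c:1](-c2ccccc2)[cH:4][cH:9]1.C[C:6]#[CH:8]>>C[C:6]1=[CH:8][C@@H:3]2OC(=O)[C@H:9]1[CH:4]=[C:1]2c1ccccc1`

One class holds both reactions shown: taken from left to right as drawn, either one is a Diels-Alder reaction of a 2-pyrone with an alkyne.

The hydrogen member and the methyl member differ in one group: the hydrogen on C6 of the alkyne in the hydrogen member is a methyl group in the methyl member. On the left-hand side of each reaction stand two molecules: the pyrone, which bears a phenyl group on C1 and is the same in both members, and the alkyne, which is ethyne in the hydrogen member and propyne in the methyl member. On the right-hand side stands one molecule, a bicycle in which a lactone bridge spans a six-membered carbon ring.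

The right-hand side has two bonds that the left-hand side has not: C9-C6 and C3-C8. No connection between two atoms is gone. The ring oxygen and the carbonyl carbon of the pyrone link C3 and C9 on the right-hand side as the lactone bridge. C1-C3 and C9-C4, double bonds on the left-hand side, each drop to a single bond, and C4-C1 rises to a double bond. C6-C8 is a triple bond on the left-hand side and a double bond on the right-hand side.

The methyl group stands on C6 on each side: on the left-hand side on an alkyne carbon, on the right-hand side on a ring carbon bonded to C9 and C8. It therefore sits directly on an atom whose bonds change.

At neither level is a structure relaxed again: reactants and products stand as optimised at B3LYP-D3(BJ)/def2-SVP; two reaction energies within 1.0 kcal/mol of each other are too close to call; otherwise the more negative one is named as the lower; one definition serves both members: right-hand side less left-hand side, taken between the separate, relaxed molecules of the two sides; the four reaction energies are electronic energies, computed for the gas phase.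

At B3LYP-D3(BJ)/def2-SVP, -40.3 kcal/mol is computed as the reaction energy of the hydrogen member, -38.7 kcal/mol as that of the methyl member: a difference of 1.6 kcal/mol, and the hydrogen member lies lower.

The reaction energies at B3LYP-D3(BJ)/def2-TZVP are -34.1 kcal/mol (the hydrogen member) and -32.4 kcal/mol (the methyl member): a difference of 1.7 kcal/mol, and the hydrogen member lies lower.

The difference, the methyl member's reaction energy less the hydrogen member's, is what a formal exchange would cost or give: the methyl member's reaction forwards together with the hydrogen member's backwards.

Putting B3LYP-D3(BJ)/def2-TZVP in place of B3LYP-D3(BJ)/def2-SVP shifts the hydrogen member's reaction energy by +6.2 kcal/mol and the methyl member's by +6.3 kcal/mol; the difference between the two changes by 0.1 kcal/mol, from +1.6 kcal/mol to +1.7 kcal/mol.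

From 320 reactions of this class 550 pairs were formed and counted: the median sizes are 7.0 kcal/mol for the shift of a reaction energy and 0.6 kcal/mol for the change of a difference; in eight pairs out of ten the change stays at 1.0 kcal/mol or less; a lower member can be named at B3LYP-D3(BJ)/def2-SVP in 430 pairs: at B3LYP-D3(BJ)/def2-TZVP the same member is lower in 391, the other in none, and the call is too close in 39; this pair was itself counted for the class.

For a pair of the class that was not counted, no correction is applied: the difference at B3LYP-D3(BJ)/def2-SVP is taken over at B3LYP-D3(BJ)/def2-TZVP, and eight times out of ten that misses by 1.0 kcal/mol or less; in 391 of the 430 ranked pairs the lower member stays the same; a difference changes by 0.6 kcal/mol in the median, a reaction energy on its own shifts by 7.0 kcal/mol: at least twice as much; what is measured is the change of level, not the error of either level.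

In this pair the difference changes by 0.1 kcal/mol, within the rule's 1.0 kcal/mol; the hydrogen member stays the lower member, at B3LYP-D3(BJ)/def2-SVP and at B3LYP-D3(BJ)/def2-TZVP.

How often such an estimate holds was counted on some computed cases of the class; for further cases it may hold less often.

With the geometries unchanged, a better level, ωB97M-V/def2-TZVP, gives reaction energies of -41.7 kcal/mol for the hydrogen member and -40.5 kcal/mol for the methyl member.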